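`CO[C:8](=[CH2:6])[C:3](OC)=[CH2:4].c1coc([C:9](c2ccco2)=[S:7])c1`

Which bonds are new and which are gone in the step drawn here, and what becomes of its two molecules?

Methoxy groups sit on C3 and C8, next to the methylene ends C4 and C6, and two furan rings sit on C9, each joined through the ring carbon next to its oxygen, in the reaction `CO[C:8](=[CH2:6])[C:3](OC)=[CH2:4].c1coc([C:9](c2ccco2)=[S:7])c1>>CO[C:8]1=[C:3](OC)[CH2:4][S:7][C:9](c2ccco2)(c2ccco2)[CH2:6]1`.

As drawn, from left to right, this step is a hetero-Diels-Alder reaction of a diene with a thiocarbonyl compound.

The diene is an open chain of four carbons, C6, C8, C3 and C4, with a double bond at each end, C6 to C8 and C3 to C4, and the single bond C3-C8 in the middle. The thiocarbonyl compound is a thioketone: C9 is double-bonded to S7 and has the two furan rings as its other partners. The product is one molecule with a ring of six atoms, five carbons and one sulfur, in the sequence C6, C8, C3, C4, S7, C9.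

C6-C9 forms, joining one methylene end of the diene to the thiocarbonyl carbon. C4-S7 forms, joining the other methylene end to sulfur. C9-S7 drops to a single bond. C6-C8 drops to a single bond, and C3-C4 drops to a single bond. C3-C8 rises to a double bond, the one double bond of the new ring. In the product, C9 carries S7, C6 and both furan rings, S7 has C9 and C4 as its two neighbours, and a methylene group stands on each side of the ring's double bond.

A reaction energy is the difference between the separate, relaxed molecules of the two sides; the energies are electronic, in the gas phase; one set of geometries, optimised at B3LYP-D3(BJ)/def2-SVP, serves both levels. The reaction energy of this step is -19.2 kcal/mol at B3LYP-D3(BJ)/def2-SVP, -25.0 kcal/mol at ωB97M-V/def2-TZVP, a shift of -5.8 kcal/mol. Among the 160 steps counted for this class, the shift has a median of -3.8 kcal/mol, eight of ten from -5.9 kcal/mol to -1.6 kcal/mol; this step is among those counted and lies inside that span. On a further step of the class, the estimate of the reaction energy at ωB97M-V/def2-TZVP is the value at B3LYP-D3(BJ)/def2-SVP less 3.8 kcal/mol, with a margin of 2.2 kcal/mol, that span's farthest reach from its median; the margin tells how well the one level can stand in for the other in this class, not how accurate either is; the margin, 2.2 kcal/mol, is more than half of the median's 3.8 kcal/mol: the rule tells which way the reaction energy shifts rather than by how much. Applied to this step, the rule turns -19.2 kcal/mol into -23.0 kcal/mol (less 3.8 kcal/mol), against -25.0 kcal/mol at ωB97M-V/def2-TZVP; the difference, 2.0 kcal/mol, is inside the margin; taken over unchanged, the value at B3LYP-D3(BJ)/def2-SVP would lie 5.8 kcal/mol from the one at ωB97M-V/def2-TZVP.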